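Two new bonds have to be made in `O=Cc1cccc([C:2]#[N+:4][S-:5])c1.C[CH:3]=[CH2:9]>>C[C@H:3]1[C:2](c2cccc(C=O)c2)=[N:4][S:5][CH2:9]1`: C2-C3 and S5-C9. Nothing is drawn as breaking outright. C3-C9 drops to a single bond. C2-N4 is drawn triple on the left of the arrow and double on the right.

As drawn, from left to right, this step is a 1,3-dipolar cycloaddition of a nitrile sulfide to an alkene.

The nitrile sulfide `O=Cc1cccc([C:2]#[N+:4][S-:5])c1` is a benzene ring with two substituents in a meta relation: a formyl group, and the chain that runs from C2 through N4 to S5. N4 carries the formal positive charge and S5 the formal negative one. C2 and S5 are the two ends of that chain, and the drawing attaches a new bond to each. The alkene `C[CH:3]=[CH2:9]` offers C3, which bears the methyl group, and C9, a methylene end. As drawn, C2 is joined to C3 and S5 to C9.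

The product `C[C@@H:3]1[CH2:9][S:5][N:4]=[C:2]1c1cccc(C=O)c1` holds a five-membered ring. Going round it from C2, the drawing passes through N4, S5, C9 and C3 and returns to C2. C2 keeps the benzene ring as its substituent, and C3 keeps the methyl group and is a stereocentre in the product as drawn. The formyl group is the same on both sides of the arrow.

The drawing stops there: it places no transition state and assigns no energy to any structure. Those are for the calculation. Unless something else is named, an energy here is an electronic energy at B3LYP-D3(BJ)/def2-SVP in the gas phase, and a barrier is counted from the complex of the two partners. Bond orders are Wiberg bond orders in the IAO basis. The path has a single stage.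

Where does the transition state lie? The transition state lies at 37% of the stretch of the path in which the bonds change. How high does it stand? The climb to it comes out as a barrier in electronic energy above the complex of the two partners at B3LYP-D3(BJ)/def2-SVP in the gas phase that comes to 12.8 kcal/mol, set beside a barrier in electronic energy above the complex of the two partners at ωB97M-V/def2-TZVP//B3LYP-D3(BJ)/def2-SVP in the gas phase that comes to 15.3 kcal/mol. How far have the two forming bonds come there, in bond order? The two forming bonds have made 27% of their change in bond order at the transition state, on average: by that measure (under 40% early, over 60% late) it is early; where it lies on the way, in per cent of the stretch, is another measure.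

From here the eye goes to C2 and C3, and to S5 and C9. 50% into the stretch of the path in which the bonds change, the electronic energy at B3LYP-D3(BJ)/def2-SVP in the gas phase stands at 10.7 kcal/mol above the complex of the two partners; C2-C3 is 2.10 Å long (bond order 0.48), S5-C9 is 2.62 Å long (0.43). The same pairs, C2 with C3 and S5 with C9, come up once more at the next point. 99% into that stretch the energy stands at -27.2 kcal/mol; C2-C3 is 1.58 Å long (bond order 0.95), S5-C9 is 2.12 Å long (0.89).

The point at 99% of that stretch is not the path's end: its energy stands 11.1 kcal/mol above the minimum at the product end of the path. The calculation arrives at a -38.3 kcal/mol reaction energy in electronic energy between the minima at the two ends of the path at B3LYP-D3(BJ)/def2-SVP in the gas phase. With the geometries unchanged, a better level, ωB97M-V/def2-TZVP, gives this step a reaction energy of -48.5 kcal/mol.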